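Start with the bonds that have to be made and broken in this step: `Cc1nc2c(c(/[NH+:6]=[C:2](\C)c3ccc(F)cc3)n1)N=C(c1ccc(Br)cc1)CO2.C[c:5]1[cH:8]cc[nH:9]1.O=P([O-])(Oc1ccccc1)Oc1ccccc1>>Cc1nc2c(c([NH:6][C@:2](C)(c3ccc(F)cc3)[C@@H:8]3C=C[NH+:9]=[C:5]3C)n1)N=C(c1ccc(Br)cc1)CO2.O=P([O-])(Oc1ccccc1)Oc1ccccc1`. One bond forms, C2-C8, and no bond breaks in the drawing. Around it, the drawn structures change in three places: C2-N6 falls to a single bond, C8-C5 falls to a single bond, and C5-N9 rises to a double bond.

What sits on the reacting atoms? C2 carries a methyl group and a para-fluorophenyl ring, and it is double-bonded to N6. That nitrogen bears the positive charge, one hydrogen and the fused ring system with the bromophenyl group. In the other reactant, C5 carries a methyl group and C8 a hydrogen; these two atoms are neighbours in the five-membered ring. N9 is bonded to C5 and bears a hydrogen. In the product, the positive charge sits on N9, and C8 has four single bonds. The diphenyl phosphate appears unchanged on both sides.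

As drawn, the step is an addition of an indole or pyrrole to an iminium ion, with a phosphate beside both.

What is open? How close do C2 and C8 come at the saddle point? How high is the barrier, and where does the step finish?

Take the distance: the calculation finds C2-C8 measuring 2.12 Å at the saddle, beside C2-C8 at 1.59 Å at the product end of the path.

For the next question, note that GFN2-xTB supplied the bond orders, of Wiberg's kind. How far has each bond changed at the transition state? Look at the two bonds at C2: the optimised structure has a C2-C8 bond order of 0.37 in the transition structure, with a C2-N6 bond order of 1.26. In the pyrrole ring, you find a C8-C5 bond order of 1.24 and a C5-N9 bond order of 1.41.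

Now for the energy. The origin of the energies and structures is the neural network potential OrbMol v2. For all that comes next, the scale is gas-phase free energy (1 atm, 298 K, low modes after Grimme), from the minimum on the reactant side, where nothing else is named; at the start of the path the molecules lie together as one complex. How high is the climb? This step has a barrier of 20.2 kcal/mol. And the product side? The step closes with a reaction energy of 8.0 kcal/mol, from the first minimum to the last, the products lying together as an ion pair. The path was followed from a single starting conformer. The potential approximates ωB97M-V in def2-TZVPD. A shift fitted to DFT on related steps raised the energy of the saddle point by four tenths of a kcal/mol.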